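The forecaster's first thought came from a single drawn step. That step is `CC(C)/[CH:5]=[S+:7]/[O-:2].C/[CH:4]=[CH:9]\c1ccoc1>>CC(C)[C@@H:5]1[S:7][O:2][C@@H:9](c2ccoc2)[C@H:4]1C`. The forecaster thought of a chain of carbon, sulfur and oxygen that would close onto a carbon-carbon double bond and make a five-membered ring.

The step drawn here, read from left to right, is a 1,3-dipolar cycloaddition of a sulfine (a thiocarbonyl oxide) to an alkene.

Partner A is `CC(C)/[CH:5]=[S+:7]/[O-:2]`, which bears O2, C5 and S7, and partner B is `C/[CH:4]=[CH:9]\c1ccoc1`, which bears C4 and C9.

The drawing can be read atom by atom. In partner A, C5 carries the isopropyl group and is doubly bonded to S7. S7 bears a formal positive charge, and O2, attached to S7, bears a formal negative charge. In partner B, C4 carries a methyl group and C9 carries a furan ring, and these two carbons share the double bond. The product ring runs through C5, S7, O2, C9 and C4, and it has five members. Two bonds form, C5-C4 and O2-C9. C5-S7 drops to a single bond, and C4-C9 drops to a single bond.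

The forecaster reasoned that the furan ring would make the alkene nucleophilic at C4 and C9. It reasoned that C5 would be the electrophilic end of the dipole and that O2 would be its nucleophilic end. From this pairing the forecaster expected C5-C4 to run ahead of O2-C9 at the transition state. It reasoned that oxygen would be a reluctant bond former at such a distance, and that C9 would pass delocalised charge into the furan ring. The forecaster judged the barrier from the activation that the furan ring should give the alkene. The forecaster expected both forming bonds to have intermediate lengths at the transition state. That transition state should be central, resembling neither the reactants nor the product.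

Now the calculation. The path runs in one stage, and the transition state treated here is the exo one. The optimised structure has C5-C4 measuring 2.10 Å at the transition state. The forecast of 2.20 Å for C5-C4 is 0.10 Å longer than the calculated value and counts as a hit. The closed ring has C5-C4 measuring 1.54 Å at the product end of the path. For the carbon-oxygen bond, the saddle point shows O2-C9 measuring 2.32 Å at the transition state. The forecast of 2.45 Å for O2-C9 is 0.13 Å longer than the calculated value and counts as a hit. In the closed ring, this distance is that of O2-C9 measuring 1.42 Å at the product end of the path.

Distances are one measure of the bonding, and electron sharing is another. For the bonding itself, the charges are IAO charges and the bond orders are of Wiberg's kind, in the IAO basis, at B3LYP-D3(BJ)/def2-SVP. Between the approaching atoms, the calculation assigns a bond order of 0.46 for C5-C4 at the transition state and a bond order of 0.26 for O2-C9. The bonds of the old framework carry a bond order of 1.26 for C5-S7, a bond order of 1.41 for C4-C9 and a bond order of 1.14 for S7-O2. C5-C4 has made 47% of its change in bond order, and O2-C9 has made 27% of its change in bond order. The two forming bonds have made 37% of their change in bond order on average. The blind forecast that the transition state would be central does not hold: this is an early transition state.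

The frontier orbitals of the separate partners are the next matter. Partner A has the HOMO of partner A at -6.7 eV at B3LYP-D3(BJ)/def2-SVP and the LUMO of partner A at -1.9 eV at B3LYP-D3(BJ)/def2-SVP. Partner B has the HOMO of partner B at -5.9 eV at B3LYP-D3(BJ)/def2-SVP and the LUMO of partner B at -0.6 eV at B3LYP-D3(BJ)/def2-SVP. Across the pair, the gap from the HOMO of partner B to the LUMO of partner A at B3LYP-D3(BJ)/def2-SVP, 4.0 eV, is smaller than the gap from the HOMO of partner A to the LUMO of partner B at B3LYP-D3(BJ)/def2-SVP, 6.1 eV. In the charge balance between the two molecules, partner A has taken up 0.14 e of charge at the transition state, and partner B has given up 0.14 e of charge at the transition state. Atom by atom, the path takes C5 from a charge of -0.35 e on C5 at the reactant end of the path to a charge of -0.26 e on C5 at the transition state. At the carbon it meets, the values are a charge of -0.14 e on C4 at the reactant end of the path and a charge of -0.14 e on C4 at the transition state.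

What remains is the energy of the step. Barriers are counted from the complex of the two partners; unless something else is named they are given in electronic energy, in the gas phase, at ωB97M-V/def2-TZVP//B3LYP-D3(BJ)/def2-SVP. For the whole step, the calculation returns a reaction energy in electronic energy between the minima at the two ends of the path at ωB97M-V/def2-TZVP//B3LYP-D3(BJ)/def2-SVP in the gas phase that comes to -29.1 kcal/mol. The climb to the transition state comes out as a 25.5 kcal/mol barrier in electronic energy above the complex of the two partners at ωB97M-V/def2-TZVP//B3LYP-D3(BJ)/def2-SVP in the gas phase. The blind forecast of 16.0 kcal/mol for the barrier in electronic energy above the complex of the two partners at ωB97M-V/def2-TZVP//B3LYP-D3(BJ)/def2-SVP in the gas phase lies 9.5 kcal/mol under the calculated value.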